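`Fc1ccccc1C1([S@H+:4][SiH2-:1])CC1>>Fc1ccccc1C1([S:4][SiH3:1])CC1`

`CC(C)(C)C1([S@@H+:4][SiH2-:1])CC1>>CC(C)(C)C1([S:4][SiH3:1])CC1`

The pair shown is made of two reactions of a single class: each time, from left to right as drawn, a shift of a hydrogen from sulfur to silicon in the Lewis adduct of a silylene with a single thiol molecule, the second half of the insertion into the S-H bond, computed in the gas phase.

The single change between the two structures is one group: the 2-fluorophenyl member carries a benzene ring with fluorine on the carbon next to the point of attachment, and in its place the tert-butyl member carries a carbon bearing three methyl groups. Each left-hand side is an adduct in which the silicon atom Si1 is bonded to the sulfur atom S4. There, S4 carries H4 and a formal positive charge, and Si1 carries two hydrogens and a formal negative charge. Each right-hand side is drawn without formal charges: S4 is bonded to Si1 and to one ring carbon, and Si1 carries three hydrogens, the former H4 among them. In both members the right-hand side has a bond that the left-hand side lacks, Si1-H4, and S4-H4 is gone. Each structure contains a three-membered carbon ring. One carbon of that ring bears the changed group, and that same carbon bears S4. The changed group therefore stands on none of the atoms whose bonds change: its point of attachment is a neighbour of S4, one atom away from S4 and two atoms away from Si1, on the left-hand side and the right-hand side alike.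

Two reaction energies within 1.0 kcal/mol of each other are too close to call; otherwise the more negative one is named as the lower; the four numbers rest on the structures optimised at B3LYP-D3(BJ)/def2-SVP, on which the harmonic frequencies are computed at the same level; right-hand side less left-hand side, taken between the reactant and the product, each at its lowest located minimum: that is either member's reaction energy; the four reaction energies are computed at B3LYP-D3(BJ)/def2-SVP for the gas phase; the zero-point-corrected energy of a molecule is its electronic energy together with what its harmonic vibrations hold at absolute zero.

In electronic energy the reaction energy of the 2-fluorophenyl member is -43.5 kcal/mol and that of the tert-butyl member -42.0 kcal/mol, so that the 2-fluorophenyl member lies 1.5 kcal/mol lower.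

In the zero-point-corrected energy the 2-fluorophenyl member shows a reaction energy of -42.7 kcal/mol, the tert-butyl member one of -41.3 kcal/mol; the two differ by 1.4 kcal/mol, with the 2-fluorophenyl member the lower.

The difference, the tert-butyl member's reaction energy less the 2-fluorophenyl member's, is itself a reaction energy: that of a formal exchange, the tert-butyl member's reaction run forwards and the 2-fluorophenyl member's run backwards.

As the kind of energy changes, the 2-fluorophenyl member's reaction energy shifts by +0.8 kcal/mol, the tert-butyl member's by +0.7 kcal/mol; the difference reads +1.5 kcal/mol in electronic energy and +1.4 kcal/mol in the zero-point-corrected energy and so changes by 0.1 kcal/mol.

Within the class (123 counted pairs from 117 reactions), signs aside, the median is 0.8 kcal/mol for a reaction energy's shift and 0.1 kcal/mol for a difference's change, and 0.2 kcal/mol bounds the change in eight pairs out of ten; a lower member can be named in electronic energy in 60 pairs: in the zero-point-corrected energy the same member is lower in 54, the other in none, and the call is too close in 6; the pairs counted for the class include this pair.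

If a pair is a new one of this class, estimate the difference in the zero-point-corrected energy by the one in electronic energy; eight times out of ten the two lie within 0.2 kcal/mol; of the 60 ranked pairs the ranking survives in 54; one reaction energy alone shifts by 0.8 kcal/mol in the median, at least double the 0.1 kcal/mol of a difference; the 0.2 kcal/mol reflects how the differences scatter, not how accurate the harmonic treatment is.

Carried over unchanged, this pair's difference would be off by 0.1 kcal/mol, within the 0.2 kcal/mol allowed; and the 2-fluorophenyl member keeps the lower reaction energy from electronic energy to the zero-point-corrected energy.

How often such an estimate holds was counted on some computed cases of the class; for further cases it may hold less often.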